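In the step `C[N:8]1[C:6](=[O:2])[C:5](=O)[C:1](Cl)=[C:9]1c1ccc(Br)cc1>>C/[N:8]=[C:9](\c1ccc(Br)cc1)[C:1](Cl)=[C:5]=O.[C-:6]#[O+:2]`, a methyl group sits on N8, a chlorine atom on C1 and a para-bromophenyl group on C9. As drawn, from left to right, this step is a loss of carbon monoxide from a pyrrole-2,3-dione to an imidoylketene. The reactant `C[N:8]1[C:6](=[O:2])[C:5](=O)[C:1](Cl)=[C:9]1c1ccc(Br)cc1` contains a five-membered ring of one nitrogen and four carbons. Within this ring, N8 is bonded to C6 and C9, C6 to C5, C5 to C1, and C1 to C9 by a double bond. C6 is a carbonyl carbon bearing O2, and together with N8 it forms an amide unit. C5 is a ketone carbon between C6 and C1, and its oxygen carries no label. No ring atom carries hydrogen. The product side holds two molecules. One is the open chain `C/[N:8]=[C:9](/[C:1](Cl)=[C:5]=O)c1ccc(Br)cc1`, in which N8 is an imine nitrogen and C9 the imine carbon. C9 is joined to C1, and C1, C5 and the oxygen on C5 form the ketene unit, a cumulated pair of double bonds. The other is carbon monoxide, `[C-:6]#[O+:2]`, which consists of C6 and O2 alone, with a formal negative charge on C6 and a formal positive charge on O2. Two bonds break, N8-C6 and C6-C5, and the ring opens. C6 departs with O2 as its only partner. No bond forms between atoms that are unbonded in the reactant. N8-C9 rises to a double bond, C5-C1 rises to a double bond, and C1-C9 drops to a single bond. C6-O2, a double bond in the ring, is drawn as a triple bond in the small molecule. A reaction energy is the difference between the separate, relaxed molecules of the two sides; all energies are electronic energies in the gas phase; one set of geometries, optimised at B3LYP-D3(BJ)/def2-SVP, serves both levels. This step's reaction energy reads 46.6 kcal/mol at B3LYP-D3(BJ)/def2-SVP and 38.1 kcal/mol at B3LYP-D3(BJ)/def2-TZVP; the shift is -8.5 kcal/mol. Among the 226 steps counted for this class, shifts run from -9.6 kcal/mol to -8.5 kcal/mol in eight cases of ten, with a median of -9.1 kcal/mol; among those counted, this step lies at the upper end of that span. For a further step of this class, the reaction energy at B3LYP-D3(BJ)/def2-TZVP is estimated as the one at B3LYP-D3(BJ)/def2-SVP less 9.1 kcal/mol, with a margin of 0.6 kcal/mol, as far as that span reaches from the median; the margin is on the shift between the two levels alone, not on how accurate either level is. Worked on this step, 46.6 kcal/mol less 9.1 kcal/mol makes 37.5 kcal/mol; the value computed at B3LYP-D3(BJ)/def2-TZVP is 38.1 kcal/mol; the difference, 0.6 kcal/mol, is inside the margin.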